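In `CCC[C:2]1=[CH:3][CH2:1][CH2:5][CH:7]=[C:11]1C.[CH:6]#[CH:13]>>CCC[c:2]1[cH:3][cH:1][cH:5][cH:7][c:11]1C.[CH2:6]=[CH2:13]`, the reacting atoms of the ring are the adjacent methylene carbons C1 and C5, each bearing two hydrogens and no other group; beside them stand the ring carbons C3 and C7, each with one hydrogen, and one atom beyond those, the propyl group sits on C2 and the methyl group on C11.

As drawn, from left to right, this step is a transfer of two hydrogens from a cyclohexadiene to an alkyne, drawn as one step.

The cyclohexadiene has its two ring double bonds at C2-C3 and C7-C11, linked through the single bond C11-C2, and the single bonds C1-C3, C1-C5 and C5-C7 complete the six-membered ring. The alkyne is ethyne, whose triple bond C6-C13 carries one hydrogen at each end. Two bonds to hydrogen break, H1-C1 and C5-H5, and two form, H1-C6 and H5-C13. The new ring is a benzene ring: C1-C3, C1-C5, C5-C7 and C11-C2 gain double-bond character, C2-C3 and C7-C11 give up their drawn double bonds to become ring bonds of the benzene, and C1 and C5 each now bear one hydrogen. C6-C13 is now a double bond, and the other product is ethene, with the former H1 on C6 and the former H5 on C13.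

The two barriers told here count from the separated molecules; in this class two molecules meet at the saddle point; all at B3LYP-D3(BJ)/def2-SVP, geometries and harmonic frequencies too, as ideal gases at 298.15 K and 1 atm each. The Gibbs free energy of activation is the electronic barrier plus the changes in zero-point energy and thermal enthalpy, plus the entropy term, which is minus the temperature times the change in entropy. For this step the calculation gives 23.1 kcal/mol in electronic energy and 30.3 kcal/mol in free energy: its correction is +7.2 kcal/mol. Taken alone the entropy term amounts to +10.7 kcal/mol; joining two freely moving molecules into one unit at the saddle point trades translation and rotation for vibration. The class is counted over 46 steps: their median correction is +7.6 kcal/mol, and four in five of them fall between +7.1 kcal/mol and +9.1 kcal/mol; the step told here lies inside that range. The rule to carry over: electronic barrier plus 7.6 kcal/mol gives the barrier in free energy, within 1.5 kcal/mol for at least four in five counted steps. This step's own sum, 30.7 kcal/mol, misses the computed 30.3 kcal/mol by 0.4 kcal/mol: inside the margin. On the same geometries the more reliable ωB97M-V/def2-TZVP gives this step an electronic barrier of 34.3 kcal/mol.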